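What can be read off the structures before any energy is known? In `C[Si](C)(C)[N:7]=[N+:9]=[N-:1]` a trimethylsilyl group sits on N7, and N1 is the free end of the chain of three nitrogen atoms. In `O=C[CH:4]=[CH2:8]` the aldehyde group sits on C4, and C8 is a methylene end. N7-C4 forms and N1-C8 forms, so the product `C[Si](C)(C)[N:7]1[N:9]=[N:1][CH2:8][C@@H:4]1C=O` holds a ring of five atoms, with silyl and aldehyde groups on neighbouring ring atoms.

How high should the climb be? The forecaster reasoned that the aldehyde group draws density out of the double bond and eases attack by the azide. It expected the silyl group to add little to the cost. It thought that bending the azide would keep the activation energy moderate. For the reaction energy, the forecaster argued that two new single bonds should outweigh the lost pi bonding, tempered by what the azide and the ring give up.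

A number needs its convention, and here energies are given in electronic energy at ωB97M-V/def2-TZVP//B3LYP-D3(BJ)/def2-SVP in the gas phase, unless something else is named, and a barrier is counted from the separated molecules. For this saddle point the calculation gives a 19.0 kcal/mol barrier in electronic energy above the separated molecules at ωB97M-V/def2-TZVP//B3LYP-D3(BJ)/def2-SVP in the gas phase. The blind forecast of 17.0 kcal/mol for the barrier in electronic energy above the separated molecules at ωB97M-V/def2-TZVP//B3LYP-D3(BJ)/def2-SVP in the gas phase lies 2.0 kcal/mol under the calculated value and counts as a hit. On the energy of the ring closure: the blind forecast of -33.0 kcal/mol for the reaction energy in electronic energy between the separate, relaxed molecules of the two sides at ωB97M-V/def2-TZVP//B3LYP-D3(BJ)/def2-SVP in the gas phase lies 11.9 kcal/mol under the calculated value.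

From where else can one count? The two partners form a complex, and from it the same saddle point stands as a 24.3 kcal/mol barrier in electronic energy above the complex of the two partners at ωB97M-V/def2-TZVP//B3LYP-D3(BJ)/def2-SVP in the gas phase. At the geometry's own level, counted from the complex of the two partners the barrier in electronic energy at B3LYP-D3(BJ)/def2-SVP in the gas phase is 8.6 kcal/mol higher than counted from the separated molecules. One caution: in a basis of this size each partner borrows the other's basis functions once the two are close, which lowers the complex and the transition state by a few kcal/mol against the separated molecules (basis-set superposition).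

What does the choice of level do on fixed geometries? Side by side, the barrier in electronic energy above the separated molecules in the gas phase, always with the saddle point and the minima on both sides as optimised at B3LYP-D3(BJ)/def2-SVP, comes to 11.9 kcal/mol at B3LYP-D3(BJ)/def2-SVP, 17.3 kcal/mol at B3LYP-D3(BJ)/def2-TZVP, 15.5 kcal/mol at PBE0-D3(BJ)/def2-TZVP, 16.0 kcal/mol at ωB97X-D/def2-SVP and 19.0 kcal/mol at ωB97M-V/def2-TZVP. Against the geometry's own level, going from B3LYP-D3(BJ)/def2-SVP to B3LYP-D3(BJ)/def2-TZVP//B3LYP-D3(BJ)/def2-SVP, in electronic energy in the gas phase, raises the barrier, counted from the separated molecules, by 5.4 kcal/mol. With the other hybrid functional, going from B3LYP-D3(BJ)/def2-SVP to PBE0-D3(BJ)/def2-TZVP//B3LYP-D3(BJ)/def2-SVP, in electronic energy in the gas phase, raises the barrier, counted from the separated molecules, by 3.6 kcal/mol. In the unchanged basis, going from B3LYP-D3(BJ)/def2-SVP to ωB97X-D/def2-SVP//B3LYP-D3(BJ)/def2-SVP, in electronic energy in the gas phase, raises the barrier, counted from the separated molecules, by 4.1 kcal/mol.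

What remains is the medium. For the one continuum, going from the gas phase to a conductor-like polarizable continuum model of toluene at B3LYP-D3(BJ)/def2-SVP, in electronic energy, raises the barrier, counted from the separated molecules, by 1.3 kcal/mol. For the other, going from the gas phase to a conductor-like polarizable continuum model of acetonitrile at B3LYP-D3(BJ)/def2-SVP, in electronic energy, raises the barrier, counted from the separated molecules, by 2.4 kcal/mol.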